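`C[Se@:4](=[O:6])[C@@:7]1(C2OCCO2)CCC[CH2:5]1`

You have three bonds to watch in this step, H5-O6, H5-C5 and C7-Se4, and this is the drawing that holds them: `C[Se@:4](=[O:6])[C@@:7]1(C2OCCO2)CCC[CH2:5]1>>C[Se:4][OH:6].C1C[C:7](C2OCCO2)=[CH:5]C1`.

The step drawn here, read from left to right, is a selenoxide syn elimination.

What stands on the left? One molecule, `C[Se@](=O)C1(C2OCCO2)CCCC1`, built on a cyclopentane ring. In the labelled form, C7 is the ring carbon that carries the selenium atom Se4 and also a dioxolane ring, attached through its acetal carbon. Se4 bears a methyl group and the oxygen O6, and the drawing gives this selenium a defined configuration. C5 is the ring methylene carbon bonded to C7, and H5 is one of its two hydrogens.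

And on the right? Two molecules. One is `C[Se:4][OH:6]`, a small selenium compound with a methyl group on Se4 and a hydroxyl group made of O6 and the former H5. The other is `[CH:5]1=[C:7](C2OCCO2)CCC1`, a cyclopentene with the dioxolane ring on C7.

Which bonds are new, and which are gone? H5-O6 is the new bond, and it puts the hydrogen from C5 on the oxygen. H5-C5 breaks, and C7-Se4 breaks, which parts the selenium fragment from the ring. C5-C7 rises to a double bond. The selenium-oxygen bond is drawn double on the left and single on the right.

In this class one molecule becomes two; a single level serves throughout, B3LYP-D3(BJ)/def2-SVP in the gas phase, for geometries and harmonic frequencies too; each reaction energy is the difference between the separate, relaxed molecules of the two sides: what the product side has, less what the reactant side has.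

This step's reaction energy is 4.6 kcal/mol in electronic energy and 2.4 kcal/mol with zero-point energy: a correction of -2.2 kcal/mol.

Zero-point energy is what vibrations hold even at absolute zero; one molecule ends as two, so some vibrations have turned into free motion, and the product side holds less zero-point energy.

For the 8,144 computed steps of whatever class in which one molecule becomes two, the largest with 24 non-hydrogen atoms, -3.8 kcal/mol is the median correction, and from -5.0 kcal/mol to -2.4 kcal/mol lie four in five; a step of an unknown class can go by this: take 3.8 kcal/mol off its electronic reaction energy, give or take 1.4 kcal/mol.

The 106 steps counted for this class have their median correction at -2.3 kcal/mol, and four in five of the corrections lie between -2.7 kcal/mol and -1.9 kcal/mol; this step lies inside that range.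

The finer rule puts the reaction energy with zero-point energy of a further step of the class at its electronic reaction energy less 2.3 kcal/mol, margin 0.4 kcal/mol, as far as that range reaches from the median; a margin here is on the correction alone, not on the reaction energy's own accuracy.

For this step the count of molecules alone leads to 0.8 kcal/mol, the calculation to 2.4 kcal/mol: a gap of 1.6 kcal/mol, outside the count's margin of 1.4 kcal/mol.

With the class's median instead, 4.6 kcal/mol less 2.3 kcal/mol makes 2.3 kcal/mol, 0.1 kcal/mol away from the computed 2.4 kcal/mol, inside the class's margin of 0.4 kcal/mol; the nearer estimate is the class's.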